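How high is the barrier of this step, and which of the numbers people quote is the barrier?

Look first at the step as drawn: `C1C[C:9]([CH:7]=[CH2:2])=[CH:6]C1.COC[CH:1]=[S:4]>>COC[C@@H:1]1[C@@H:6]2CCC[C:9]2=[CH:7][CH2:2][S:4]1`. On the left, C6 and C9 share a double bond inside a five-membered ring, and C6 bears one hydrogen. C9 also carries a vinyl group, made of C7 and C2, whose end C2 is a bare methylene. In the partner, C1 carries the methoxymethyl group and is doubly bonded to S4. On the right, C6-C1 and C2-S4 are new bonds. C6-C9, C7-C2 and C1-S4 each drop to a single bond, and C9-C7 rises to a double bond. A ring of six atoms now holds C1, C6, C9, C7, C2 and S4.

The step drawn here, read from left to right, is a hetero-Diels-Alder reaction of a diene with a thiocarbonyl compound.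

The transition state is endo, with the methoxymethyl group as the reference group. How high does that one saddle point stand? In which kind of energy, and counted from where?

Let us fix a convention: unless the sentence names something else, read every energy as electronic energy at ωB97M-V/def2-TZVP on geometries from B3LYP-D3(BJ)/def2-SVP in the gas phase and every barrier as measured from the separated molecules. On that footing the step has a barrier of 7.3 kcal/mol at ωB97M-V/def2-TZVP//B3LYP-D3(BJ)/def2-SVP in the gas phase, in electronic energy, above the separated molecules.

Now go from one kind of energy to the next. Zero-point energy brings a barrier of 9.0 kcal/mol at ωB97M-V/def2-TZVP//B3LYP-D3(BJ)/def2-SVP in the gas phase, in electronic energy with zero-point energy, above the separated molecules. The enthalpy of activation is the enthalpy of the saddle point minus the enthalpy of the starting point. This kind of energy gives a barrier of 8.4 kcal/mol at ωB97M-V/def2-TZVP//B3LYP-D3(BJ)/def2-SVP in the gas phase, in enthalpy, above the separated molecules. Next comes a barrier of 22.4 kcal/mol at ωB97M-V/def2-TZVP//B3LYP-D3(BJ)/def2-SVP in the gas phase, in free energy (harmonic, 1 atm), above the separated molecules. Two further choices remain for free energy: how the low modes are treated, and which standard state applies. The low-mode treatment gives a barrier of 23.0 kcal/mol at ωB97M-V/def2-TZVP//B3LYP-D3(BJ)/def2-SVP in the gas phase, in free energy (low modes after Grimme, 1 atm), above the separated molecules. The other standard state then gives a barrier of 21.1 kcal/mol at ωB97M-V/def2-TZVP//B3LYP-D3(BJ)/def2-SVP in the gas phase, in free energy (low modes after Grimme, 1 M), above the separated molecules.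

Two partners also offer a second starting point, because they can sit apart or sit in the complex that they form at the reactant end of the path. The second count is a barrier of 10.2 kcal/mol at ωB97M-V/def2-TZVP//B3LYP-D3(BJ)/def2-SVP in the gas phase, in electronic energy, above the complex of the two partners. Its free-energy counterpart is a barrier of 12.7 kcal/mol at ωB97M-V/def2-TZVP//B3LYP-D3(BJ)/def2-SVP in the gas phase, in free energy (low modes after Grimme, 1 M), above the complex of the two partners. How far apart do the two zeros lie? Counted from the complex of the two partners the barrier in electronic energy at B3LYP-D3(BJ)/def2-SVP in the gas phase is 6.1 kcal/mol higher than counted from the separated molecules. The depth of the complex is no sharp number here: in a double-zeta basis close partners borrow each other's basis functions, and that lowers both the complex and the transition state by a few kcal/mol against the separated molecules.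

And where does the step lead? The path has a reaction energy of -35.3 kcal/mol at B3LYP-D3(BJ)/def2-SVP in the gas phase, in electronic energy, between the minima at the two ends of the path. The step shows a reaction energy of -39.2 kcal/mol at ωB97M-V/def2-TZVP//B3LYP-D3(BJ)/def2-SVP in the gas phase, in electronic energy, between the minima at the two ends of the path.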